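`COC(OC)/[C:6](=[CH:5]/[O:1][C:3](C)=O)[C:9](C)=[O:7]>>COC(OC)/[C:6]([CH:5]=[O:1])=[C:9](\C)[O:7][C:3](C)=O`

`CC(C)C/[C:6](=[CH:5]/[O:1][C:3](C)=O)[C:9](C)=[O:7]>>CC(C)C/[C:6]([CH:5]=[O:1])=[C:9](\C)[O:7][C:3](C)=O`

Read from left to right, both reactions drawn here are of one class: each is a 1,5-shift of an acyl group between the two oxygens of an enol ester of a 1,3-dicarbonyl compound.

Same in both: C5 is an alkene carbon carrying one hydrogen, double-bonded to C6, and its oxygen O1 holds an acetyl group through C3. On the other side of C6 sits C9, a ketone carbon with a methyl group and the carbonyl oxygen O7. Each reactant is therefore an enol acetate at the aldehyde end with a free methyl ketone at the other end. In both the dimethoxymethyl member and the isobutyl member, O7-C3 forms and O1-C3 breaks, which carries the acetyl group from O1 across to O7. The chain between them rearranges in the same step: C5-O1 rises to a double bond, C6-C5 drops to a single bond, C9-C6 rises to a double bond, and O7-C9 drops to a single bond. The one group that changes sits on C6: in the dimethoxymethyl member it is a carbon with one hydrogen and two methoxy groups, and in the isobutyl member it is an isobutyl group. As drawn, C6 forms and breaks no bond itself; it is joined to C5 and C9, and O1 and O7 sit on those two. Each product has a free aldehyde at C5 and the enol acetate at C9, which keeps its methyl group.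

Both members' barriers are counted from the reactant at its lowest located minimum; no lower barrier is named where the two lie within 1.0 kcal/mol; both kinds of energy are asked on one set of geometries, optimised at B3LYP-D3(BJ)/def2-SVP, with the harmonic frequencies from there; the barriers are told at B3LYP-D3(BJ)/def2-SVP, in the gas phase, all of them; a zero-point-corrected energy holds the electronic energy and the zero-point energy of the harmonic vibrations.

In electronic energy, the dimethoxymethyl member has a barrier of 13.2 kcal/mol and the isobutyl member one of 16.6 kcal/mol: the two lie 3.4 kcal/mol apart, and the dimethoxymethyl member has the lower barrier.

The dimethoxymethyl member's barrier stands at 12.8 kcal/mol and the isobutyl member's at 15.8 kcal/mol in the zero-point-corrected energy; between the two lies a gap of 3.0 kcal/mol, the dimethoxymethyl member being the lower.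

With the change of the kind of energy the dimethoxymethyl member's barrier moves by -0.4 kcal/mol and the isobutyl member's by -0.8 kcal/mol; with its sign, as the isobutyl member's barrier less the dimethoxymethyl member's, the gap reads +3.4 kcal/mol and then +3.0 kcal/mol: a move of 0.4 kcal/mol.

Across 311 counted pairs of 235 reactions in this class, the same change of the kind of energy moves a barrier by 0.6 kcal/mol in the median and a pair's gap by 0.2 kcal/mol, sizes without sign; eight of ten gaps move by 0.3 kcal/mol or less; where the gap is called in electronic energy, in 175 pairs, the order holds in the zero-point-corrected energy in 168, turns in none and is too close to call in 7; this pair is among those counted.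

With a further pair of the class in view, the gap in electronic energy stands for the gap in the zero-point-corrected energy, give or take 0.3 kcal/mol in eight cases of ten; against a gap's 0.2 kcal/mol, a barrier's own median move is 0.6 kcal/mol: twice as much or more; the 0.3 kcal/mol comes from the spread of the gaps' moves and holds nothing of the error of the harmonic treatment.

Here the gap moves by 0.4 kcal/mol and so lies beyond the 0.3 kcal/mol that eight of ten keep; the pair's order holds: the dimethoxymethyl member has the lower barrier in electronic energy and in the zero-point-corrected energy.

How often such an estimate holds was counted on some computed cases of the class; for further cases it may hold less often.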